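`COC(=O)[C:2]1=[C:7](C2OCCO2)[N:5](C)[C:1](=[O:4])[C:10]1=O>>COC(=O)[C:2](/[C:7](C1OCCO1)=[N:5]/C)=[C:10]=O.[C-:1]#[O+:4]`

`COC(=O)[C:2]1=[C:7](c2ccccc2F)[N:5](C)[C:1](=[O:4])[C:10]1=[O:6]>>COC(=O)[C:2](/[C:7](c1ccccc1F)=[N:5]/C)=[C:10]=[O:6].[C-:1]#[O+:4]`

The two reactions shown share their class: either one, taken from left to right as drawn, is a loss of carbon monoxide from a pyrrole-2,3-dione to an imidoylketene.

Same in the 1,3-dioxolan-2-yl member and the 2-fluorophenyl member: one molecule on the left-hand side, two on the right-hand side. The left-hand molecule has a five-membered ring. Its ring atoms, in order: N5, C1, C10, C2, C7. N5 carries a methyl group, C1 and C10 are carbonyl carbons, with O4 on C1, and C2 carries the methyl ester group. C2-C7 is the ring's double bond.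

On the right-hand side, C1 and O4 are the carbon monoxide, and the other molecule is an open chain, the imidoylketene. Two bonds are lost, N5-C1 and C1-C10, both at C1, and that is what opens the ring. Every bond on the right-hand side joins atoms already bonded on the left-hand side, so the rest of the change is in bond multiplicity. N5-C7 rises to a double bond, the imine of the chain. C10-C2 rises to a double bond, and C10 is now the central carbon of the ketene. C2-C7 drops to a single bond. C1-O4 is drawn as a triple bond on the right-hand side.

The one group that changes sits on C7, on both sides: a 1,3-dioxolan-2-yl ring in one member, a 2-fluorophenyl ring in the other. C7 is itself an atom whose bonds change, being the shared end of N5-C7 and C2-C7. Between the group and C1 stand C7 and N5. The 1,3-dioxolan-2-yl group is attached through its ring carbon between the two oxygens, the 2-fluorophenyl group through the ring carbon beside the fluorine-bearing carbon.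

Both reaction energies are defined alike: the difference between the separate, relaxed molecules of the two sides, with the left-hand side subtracted; which member has the lower, that is the more negative, reaction energy is said only for differences above 1.0 kcal/mol; the four numbers rest on the structures optimised at B3LYP-D3(BJ)/def2-SVP; the four reaction energies are electronic energies, computed for the gas phase. The reaction energies at B3LYP/def2-SVP are 38.2 kcal/mol (the 1,3-dioxolan-2-yl member) and 35.1 kcal/mol (the 2-fluorophenyl member); the 2-fluorophenyl member's reaction energy is the lower of the two, by 3.1 kcal/mol. At B3LYP-D3(BJ)/def2-SVP the reaction energy of the 1,3-dioxolan-2-yl member is 41.5 kcal/mol and that of the 2-fluorophenyl member 39.1 kcal/mol; the 2-fluorophenyl member's reaction energy is the lower of the two, by 2.4 kcal/mol. Subtracting the 1,3-dioxolan-2-yl member's reaction energy from the 2-fluorophenyl member's gives the energy of a formal exchange: the 2-fluorophenyl member's reaction forwards, the 1,3-dioxolan-2-yl member's backwards. Between B3LYP/def2-SVP and B3LYP-D3(BJ)/def2-SVP the shifts in reaction energy are +3.3 kcal/mol for the 1,3-dioxolan-2-yl member, +4.0 kcal/mol for the 2-fluorophenyl member; with its sign, the difference is -3.1 kcal/mol before and -2.4 kcal/mol after the change, 0.7 kcal/mol apart. Within the class (252 counted pairs from 158 reactions), this change of level shifts a reaction energy by 4.0 kcal/mol and the difference within a pair by 0.1 kcal/mol, median sizes; in eight pairs out of ten the difference changes by at most 0.3 kcal/mol; for the 201 pairs that can be ranked at B3LYP/def2-SVP, the ranking at B3LYP-D3(BJ)/def2-SVP is the same in 194, reversed in none and too close to call in 7; this pair was itself counted for the class. For a pair of the class that was not counted, carry the difference at B3LYP/def2-SVP over unchanged; eight times out of ten the difference at B3LYP-D3(BJ)/def2-SVP lies within 0.3 kcal/mol of that; of the 201 ranked pairs the ranking survives in 194; for a single reaction energy the median shift is 4.0 kcal/mol: at least twice a difference's 0.1 kcal/mol; what is measured is the change of level, not the error of either level. For this pair the rule is off by 0.7 kcal/mol, a miss outside the 0.3 kcal/mol that covers eight pairs in ten; and the 2-fluorophenyl member keeps the lower reaction energy from B3LYP/def2-SVP to B3LYP-D3(BJ)/def2-SVP.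

How often such an estimate holds was counted on some computed cases of the class; for further cases it may hold less often.

On the same geometries the more reliable ωB97M-V/def2-TZVP gives reaction energies of +30.6 kcal/mol for the 1,3-dioxolan-2-yl member and +28.4 kcal/mol for the 2-fluorophenyl member.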